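Groups first. In `Br[C:7]#[N+:1][O-:6]` a bromine sits on C7, C7 is triply bonded to N1, and N1 carries O6, with a formal plus on N1 and a formal minus on O6. In `CS(=O)(=O)[C:3](C)=[CH2:5]` the carbon C3 carries a methyl group and a methylsulfonyl group, while C5 at the other end of the double bond is a bare methylene end. Both substituents stand on the same carbon, and C5 has only hydrogens.

Drawn as a whole, the step is `Br[C:7]#[N+:1][O-:6].CS(=O)(=O)[C:3](C)=[CH2:5]>>CS(=O)(=O)[C@@:3]1(C)[O:6][N:1]=[C:7](Br)[CH2:5]1`. The step drawn here, read from left to right, is a 1,3-dipolar cycloaddition of a nitrile oxide to an alkene. Reading the two sides, C7-C5 and O6-C3 are the two new bonds, C5-C3 drops to a single bond, and C7-N1 is drawn triple on the left and double on the right. The product has a five-membered ring of C3, O6, N1, C7 and C5, with the bromine still on C7 and both groups still on C3.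

The saddle point and the minima on both sides were optimised at B3LYP-D3(BJ)/def2-SVP; every other level here is a single point on those geometries. How high is the barrier at each level? How far does each level stand from the geometry's own? What reaction energy does each level give? Unless something else is named, an energy here is an electronic energy at B3LYP-D3(BJ)/def2-SVP in the gas phase and a barrier is counted from the separated molecules.

Basis set alone first: with B3LYP-D3(BJ)/def2-SVP as the reference, B3LYP-D3(BJ)/def2-TZVP//B3LYP-D3(BJ)/def2-SVP gives a barrier, counted from the separated molecules, that is 2.8 kcal/mol higher, in electronic energy in the gas phase. Two further levels carry another functional each, on that same basis set. For the first of them, with B3LYP-D3(BJ)/def2-SVP as the reference, M06-2X/def2-TZVP//B3LYP-D3(BJ)/def2-SVP gives a barrier, counted from the separated molecules, that is 8.4 kcal/mol higher, in electronic energy in the gas phase. For the second, with B3LYP-D3(BJ)/def2-SVP as the reference, PBE0-D3(BJ)/def2-TZVP//B3LYP-D3(BJ)/def2-SVP gives a barrier, counted from the separated molecules, that is 3.3 kcal/mol higher, in electronic energy in the gas phase.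

Now the barriers themselves, in that order and headed by the geometry's own level. With the saddle point and the minima on both sides kept as optimised at B3LYP-D3(BJ)/def2-SVP, the barrier in electronic energy above the separated molecules in the gas phase comes to 2.7 kcal/mol at B3LYP-D3(BJ)/def2-SVP, 5.5 kcal/mol at B3LYP-D3(BJ)/def2-TZVP, 11.1 kcal/mol at M06-2X/def2-TZVP and 6.0 kcal/mol at PBE0-D3(BJ)/def2-TZVP.

Now the reaction energies, from the two starting molecules to `C[C@@]1(S(C)(=O)=O)CC(Br)=NO1`. The calculation has a reaction energy of -54.9 kcal/mol in electronic energy between the separate, relaxed molecules of the two sides at B3LYP-D3(BJ)/def2-SVP in the gas phase. Next in the same order comes a reaction energy of -49.7 kcal/mol in electronic energy between the separate, relaxed molecules of the two sides at B3LYP-D3(BJ)/def2-TZVP//B3LYP-D3(BJ)/def2-SVP in the gas phase. Then comes a reaction energy of -55.6 kcal/mol in electronic energy between the separate, relaxed molecules of the two sides at M06-2X/def2-TZVP//B3LYP-D3(BJ)/def2-SVP in the gas phase. The list closes with a reaction energy of -56.9 kcal/mol in electronic energy between the separate, relaxed molecules of the two sides at PBE0-D3(BJ)/def2-TZVP//B3LYP-D3(BJ)/def2-SVP in the gas phase.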